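`C[C:1]1=[CH:3][C@@H:9](c2ccncc2)[O:6]1>>C[C:1](/[CH:3]=[CH:9]/c1ccncc1)=[O:6]`

`C[C:1]1=[CH:3][C@H:9](Cl)[O:6]1>>C[C:1](/[CH:3]=[CH:9]/Cl)=[O:6]`

Taken from left to right as drawn, the one reaction is a four-electron ring opening of a 2H-oxete and so is the other.

The ring atoms and the bond changes are the same in both reactions. On the left-hand side of the 4-pyridyl member and of the chloro member stands a four-membered ring of three carbons and one oxygen, with one carbon-carbon double bond in it. On the right-hand side of each stands an open chain: a ketone with a carbon-carbon double bond next to its carbonyl group. Around the ring the atoms run C1, C3, C9, O6, and O6 is joined back to C1. O6-C9 breaks, and the ring is gone. O6-C1 rises to a double bond, the carbonyl group of the product. C3-C9 rises to a double bond. C1-C3 drops to a single bond. The one group that is changed sits on C9: a 4-pyridyl ring in the 4-pyridyl member, a chlorine atom in the chloro member. C9 is itself an atom whose bonds change, and the group sits directly on it on both sides. On the left-hand side that carbon holds the ring oxygen O6; on the right-hand side it is the far end of the C3-C9 double bond, away from the carbonyl group.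

For both members the reaction energy is taken between the reactant and the product, each at its lowest located minimum, right-hand side less left-hand side; lower means further towards the negative; at 1.0 kcal/mol or less apart, two reaction energies are too close to call; structures are not part of the comparison: reactants and products are those of B3LYP-D3(BJ)/def2-SVP, and so are the harmonic frequencies; what is compared throughout is the reaction energy at B3LYP-D3(BJ)/def2-SVP in the gas phase; free energy is meant at 298.15 K, with each molecule as an ideal gas at 1 atm.

The 4-pyridyl member has a reaction energy of -30.8 kcal/mol in electronic energy, the chloro member one of -27.9 kcal/mol: a difference of 2.9 kcal/mol, and the 4-pyridyl member lies lower.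

In free energy, -31.8 kcal/mol is computed as the reaction energy of the 4-pyridyl member, -29.2 kcal/mol as that of the chloro member; the 4-pyridyl member's reaction energy is the lower of the two, by 2.6 kcal/mol.

The chloro member's reaction energy less the 4-pyridyl member's equals the energy of an exchange on paper, in which the chloro member's reaction runs forwards and the 4-pyridyl member's backwards.

As the kind of energy changes, the 4-pyridyl member's reaction energy shifts by -1.0 kcal/mol, the chloro member's by -1.3 kcal/mol; the difference between the two changes by 0.3 kcal/mol, from +2.9 kcal/mol to +2.6 kcal/mol.

From 264 reactions of this class 368 pairs were formed and counted: a reaction energy shifts by 1.4 kcal/mol in the median, a difference by 0.4 kcal/mol (sizes only); eight in ten differences change by 0.7 kcal/mol at most; a lower member can be named in electronic energy in 303 pairs: in free energy the same member is lower in 290, the other in none, and the call is too close in 13; this pair is part of that count.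

For a pair of the class that was not counted, the difference in electronic energy is kept as the estimate in free energy, with 0.7 kcal/mol either way covering eight cases out of ten; in 290 of the 303 ranked pairs the lower member stays the same; single reaction energies are shifted at least twice as much, 1.4 kcal/mol against 0.4 kcal/mol in the median; the 0.7 kcal/mol reflects how the differences scatter, not how accurate the harmonic treatment is.

In this pair the difference changes by 0.3 kcal/mol, within the rule's 0.7 kcal/mol; the 4-pyridyl member stays the lower member, in electronic energy and in free energy.

How often such an estimate holds was counted on some computed cases of the class; for further cases it may hold less often.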